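`Cl/[CH:8]=[CH:3]/[CH:1]=[CH2:2].O=C/[CH:6]=[CH:4]/c1ccco1>>O=C[C@H:6]1[C@H:8](Cl)[CH:3]=[CH:1][CH2:2][C@@H:4]1c1ccco1`

`Cl/[CH:8]=[CH:3]/[CH:1]=[CH2:2].CC/[CH:4]=[CH:6]/C=O>>CC[C@@H:4]1[CH2:2][CH:1]=[CH:3][C@H:8](Cl)[C@H:6]1C=O`

The two reactions shown share their class: either one, taken from left to right as drawn, is a Diels-Alder reaction.

The 2-furyl member and the ethyl member have the same diene on the left-hand side, a chain of four carbons running C8, C3, C1, C2, with chlorine on C8 and a methylene end at C2. Beside it in each stands an unsaturated aldehyde, whose formyl group sits on C6, and C6 is joined by a double bond to C4. The right-hand side of each is one molecule, a six-membered carbon ring running C2, C1, C3, C8, C6, C4. In both members, C2-C4 forms and C8-C6 forms. C2-C1, C3-C8 and C4-C6 each drop to a single bond, and C1-C3 rises to a double bond. The one group that is changed stands on C4: a 2-furyl group in the 2-furyl member, an ethyl group in the ethyl member. On the left-hand side it is attached directly to C4, one end of the C4-C6 double bond. On the right-hand side it is attached to the same atom, now a ring carbon, which carries the new bond C2-C4 and lies next to C6, which carries the new bond C8-C6.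

Neither the kind of energy nor the medium changes: each number is an electronic reaction energy in the gas phase; two reaction energies within 1.0 kcal/mol of each other are too close to call; otherwise the more negative one is named as the lower; right-hand side less left-hand side, taken between the separate, relaxed molecules of the two sides: that is either member's reaction energy; the same structures, those optimised at B3LYP-D3(BJ)/def2-SVP, are used at both levels.

At M06-2X/def2-TZVP the reaction energy of the 2-furyl member is -36.3 kcal/mol and that of the ethyl member -39.7 kcal/mol, so that the ethyl member lies 3.4 kcal/mol lower.

At ωB97M-V/def2-TZVP the 2-furyl member shows a reaction energy of -39.9 kcal/mol, the ethyl member one of -42.4 kcal/mol; the two differ by 2.5 kcal/mol, with the ethyl member the lower.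

Run the ethyl member's reaction forwards and the 2-furyl member's backwards, on paper: the energy of that exchange is the ethyl member's reaction energy less the 2-furyl member's.

The shifts from M06-2X/def2-TZVP to ωB97M-V/def2-TZVP are -3.6 kcal/mol (the 2-furyl member) and -2.7 kcal/mol (the ethyl member); the difference reads -3.4 kcal/mol at M06-2X/def2-TZVP and -2.5 kcal/mol at ωB97M-V/def2-TZVP and so changes by 0.9 kcal/mol.

For this class the count runs over 3,579 pairs, which draw on 3,823 reactions: the median sizes are 2.6 kcal/mol for the shift of a reaction energy and 0.2 kcal/mol for the change of a difference; in eight pairs out of ten the change stays at 0.4 kcal/mol or less; for the 2,149 pairs that can be ranked at M06-2X/def2-TZVP, the ranking at ωB97M-V/def2-TZVP is the same in 2,058, reversed in none and too close to call in 91; this pair is part of that count.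

If the pair is a new one of this class, the difference at ωB97M-V/def2-TZVP can be put equal to the one at M06-2X/def2-TZVP, a rule that is off by 0.4 kcal/mol or less eight times out of ten; the ranking is kept in 2,058 of 2,149 ranked pairs; one reaction energy alone shifts by 2.6 kcal/mol in the median, at least double the 0.2 kcal/mol of a difference; agreement between the two settings is counted; the accuracy of either level is a separate matter.

For this pair the rule is off by 0.9 kcal/mol, a miss outside the 0.4 kcal/mol that covers eight pairs in ten; and the ethyl member keeps the lower reaction energy from M06-2X/def2-TZVP to ωB97M-V/def2-TZVP.

How often such an estimate holds was counted on some computed cases of the class; for further cases it may hold less often.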